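`O=[C:4]=[CH:5]F.FC(F)C[CH:9]=[O:7]`

C5-C9 and C4-O7 are the two bonds that have to form when `O=[C:4]=[CH:5]F` meets the aldehyde `[O:7]=[CH:9]CC(F)F`. C5-C4 drops to a single bond, and C9-O7 drops to a single bond. C5 carries the fluorine, and C9 carries the chain that ends in the difluoromethyl group. The drawn product `O=[C:4]1[O:7][C@@H:9](CC(F)F)[C@@H:5]1F` has a four-membered ring, and the oxygen on C4 stands outside that ring as a carbonyl oxygen.

How high is the pass between these structures, and how much energy separates the two sides? The saddle point and the minima on both sides were optimised at B3LYP-D3(BJ)/def2-SVP. What follows is electronic energy at B3LYP-D3(BJ)/def2-SVP in the gas phase wherever nothing else is named, with each barrier counted from the separated molecules. For this step the calculation finds a 9.3 kcal/mol barrier in electronic energy above the separated molecules at B3LYP-D3(BJ)/def2-SVP in the gas phase. Between the two sides stands a reaction energy of -45.5 kcal/mol in electronic energy between the separate, relaxed molecules of the two sides at B3LYP-D3(BJ)/def2-SVP in the gas phase.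

What happens to these two numbers when the functional stays and the basis set changes? Every level from here on is a single point on those optimised structures. The first of them yields a 10.7 kcal/mol barrier in electronic energy above the separated molecules at B3LYP-D3(BJ)/def2-TZVP//B3LYP-D3(BJ)/def2-SVP in the gas phase. For the whole step it has a reaction energy of -38.8 kcal/mol in electronic energy between the separate, relaxed molecules of the two sides at B3LYP-D3(BJ)/def2-TZVP//B3LYP-D3(BJ)/def2-SVP in the gas phase. Set against B3LYP-D3(BJ)/def2-SVP, B3LYP-D3(BJ)/def2-TZVP//B3LYP-D3(BJ)/def2-SVP raises the barrier, counted from the separated molecules, by 1.4 kcal/mol, both in electronic energy in the gas phase.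

What does PBE0-D3(BJ)/def2-SVP make of the step? Its single point yields a 7.9 kcal/mol barrier in electronic energy above the separated molecules at PBE0-D3(BJ)/def2-SVP//B3LYP-D3(BJ)/def2-SVP in the gas phase. The two sides stand at a reaction energy of -53.4 kcal/mol in electronic energy between the separate, relaxed molecules of the two sides at PBE0-D3(BJ)/def2-SVP//B3LYP-D3(BJ)/def2-SVP in the gas phase. Set against B3LYP-D3(BJ)/def2-SVP, PBE0-D3(BJ)/def2-SVP//B3LYP-D3(BJ)/def2-SVP lowers the barrier, counted from the separated molecules, by 1.3 kcal/mol, both in electronic energy in the gas phase.

Which numbers belong to ωB97X-D/def2-SVP? The pass comes out as a 13.3 kcal/mol barrier in electronic energy above the separated molecules at ωB97X-D/def2-SVP//B3LYP-D3(BJ)/def2-SVP in the gas phase. The step as a whole comes out as a reaction energy of -50.5 kcal/mol in electronic energy between the separate, relaxed molecules of the two sides at ωB97X-D/def2-SVP//B3LYP-D3(BJ)/def2-SVP in the gas phase. Set against B3LYP-D3(BJ)/def2-SVP, ωB97X-D/def2-SVP//B3LYP-D3(BJ)/def2-SVP raises the barrier, counted from the separated molecules, by 4.0 kcal/mol, both in electronic energy in the gas phase.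

And with this functional on a second basis set, ωB97X-D/6-311+G(d,p)? The calculation now has a 14.4 kcal/mol barrier in electronic energy above the separated molecules at ωB97X-D/6-311+G(d,p)//B3LYP-D3(BJ)/def2-SVP in the gas phase. Between the two sides stands a reaction energy of -44.9 kcal/mol in electronic energy between the separate, relaxed molecules of the two sides at ωB97X-D/6-311+G(d,p)//B3LYP-D3(BJ)/def2-SVP in the gas phase. Set against B3LYP-D3(BJ)/def2-SVP, ωB97X-D/6-311+G(d,p)//B3LYP-D3(BJ)/def2-SVP raises the barrier, counted from the separated molecules, by 5.2 kcal/mol, both in electronic energy in the gas phase.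

One level remains open: what does M06-2X/def2-TZVP give? For the pass it yields a 14.1 kcal/mol barrier in electronic energy above the separated molecules at M06-2X/def2-TZVP//B3LYP-D3(BJ)/def2-SVP in the gas phase. For the step as a whole it yields a reaction energy of -44.3 kcal/mol in electronic energy between the separate, relaxed molecules of the two sides at M06-2X/def2-TZVP//B3LYP-D3(BJ)/def2-SVP in the gas phase. Set against B3LYP-D3(BJ)/def2-SVP, M06-2X/def2-TZVP//B3LYP-D3(BJ)/def2-SVP raises the barrier, counted from the separated molecules, by 4.8 kcal/mol, both in electronic energy in the gas phase.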